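`C[C-:4](C[CH3:2])/[NH+:3]=[CH:5]\N`

Two bonds have to be made, C4-C2 and C5-H2, and one has to be broken, C2-H2. The starting structure is `C[C-:4](C[CH3:2])/[NH+:3]=[CH:5]\N`, and the whole change is `C[C-:4](C[CH3:2])/[NH+:3]=[CH:5]\N>>C[C:4]1([NH:3][CH2:5]N)C[CH2:2]1`.

What do the drawn structures say? C4 carries a formal negative charge, a methyl group and an ethyl chain whose end carbon is C2. N3, bound to C4, carries the formal positive charge and is doubly bonded to C5, which bears an amino group. In the product `C[C:4]1([NH:3][CH2:5]N)C[CH2:2]1` the formal charges are gone. C4, the methylene carbon next to it and C2 make up a three-membered ring, and the former H2 sits on C5.

Three questions are open. Where does H2 stand at each stage of its way from C2 to C5? Does the ring bond C4-C2 close along with the hydrogen transfer or apart from it? And where on the path, and how high, is the top?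

Some conventions come before any number: bond orders are Wiberg bond orders in the IAO basis. Further, the level is B3LYP-D3(BJ)/def2-SVP in the gas phase and the energies are given in electronic energy, unless something else is named; a barrier is counted from the minimum at the reactant end of the path.

The place to look at the start of the stretch is H2 and its two carbon partners, with the distance across the future ring beside them. In the computed path, 2% into the stretch of the path in which the bonds change, the electronic energy at B3LYP-D3(BJ)/def2-SVP in the gas phase stands at 10.6 kcal/mol above the minimum at the reactant end of the path; C4-C2 is 2.42 Å long (bond order 0.03), C5-H2 is 2.01 Å long (0.06), C2-H2 is 1.10 Å long (0.90).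

Where is the top? According to the calculation, the transition state comes at 30% of the stretch of the path in which the bonds change. The three bonds can be inspected right there: 30% into the stretch of the path in which the bonds change, the electronic energy at B3LYP-D3(BJ)/def2-SVP in the gas phase stands at 35.3 kcal/mol above the minimum at the reactant end of the path; C4-C2 is 2.35 Å long (bond order 0.30), C5-H2 is 1.26 Å long (0.61), C2-H2 is 1.65 Å long (0.33).

How do the two bonds of H2 relate to each other over the path? As for this pair, along the path C5-H2 and C2-H2 change together. Their midpoints can be set side by side: C5-H2 is half changed at 25% of the stretch of the path in which the bonds change, and C2-H2 is half changed at 26% of that stretch.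

What of the ring bond? For this bond, C4-C2 is half changed at 49% of that stretch. As for the sequence, along the path C4-C2 lags behind C5-H2.

Beyond the top, the thing to watch is the distance between C4 and C2, with H2 and C5 as the reference. The computed path shows that 75% into the stretch of the path in which the bonds change, the electronic energy at B3LYP-D3(BJ)/def2-SVP in the gas phase stands at 24.0 kcal/mol above the minimum at the reactant end of the path; C4-C2 is 2.09 Å long (bond order 0.66), C5-H2 is 1.11 Å long (0.89), C2-H2 is 2.29 Å long (0.05).

How does the stretch end? At its close, 100% into that stretch the energy stands at 8.8 kcal/mol; C4-C2 is 1.83 Å long (bond order 0.82), C5-H2 is 1.11 Å long (0.92), C2-H2 is 2.44 Å long (0.02).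

How high is the climb, then? The path's own top corresponds to a 35.3 kcal/mol barrier in electronic energy above the minimum at the reactant end of the path at B3LYP-D3(BJ)/def2-SVP in the gas phase. A single-point energy on the same geometries yields a 32.8 kcal/mol barrier in electronic energy above the minimum at the reactant end of the path at ωB97M-V/def2-TZVP//B3LYP-D3(BJ)/def2-SVP in the gas phase.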